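`O=[S@@:8]1[O:4][CH2:6][CH:2]=[CH:9][C@H:1]1C1CC1>>O=[S:8]=[O:4].C1CC1/[CH:1]=[CH:9]/[CH:2]=[CH2:6]`

`CC(=O)c1ccc([C@H:1]2[CH:9]=[CH:2][CH2:6][O:4][S@@:8]2=O)cc1>>CC(=O)c1ccc(/[CH:1]=[CH:9]/[CH:2]=[CH2:6])cc1.O=[S:8]=[O:4]`

The two reactions shown share their class: either one, taken from left to right as drawn, is a retro-hetero-Diels-Alder loss of sulfur dioxide from a sultine to a diene.

One group separates the two structures: the cyclopropyl member carries a cyclopropyl group on C1, and the 4-acetylphenyl member carries a 4-acetylphenyl group there. On the left-hand side of each reaction stands one molecule, a six-membered ring made up of C1, C9, C2, C6, O4 and S8. C2 and C9 share the carbon-carbon double bond of the ring, C6 is a methylene carbon, and S8 bears an oxygen outside the ring. On the right-hand side stand two molecules: sulfur dioxide, which holds S8, O4 and that exocyclic oxygen, and an open-chain diene running C1, C9, C2, C6. In both members C1-S8 and C6-O4 break, and the ring is gone. C1-C9 and C2-C6 rise to double bonds, C9-C2 drops to a single bond, and O4-S8 rises to a double bond. The C1-C9 double bond is drawn trans. The changed group sits directly on C1 on both sides: on the left on the ring carbon bonded to S8, on the right on one terminus of the diene, with C6 as the methylene end at the other. The 4-acetylphenyl group is attached through the benzene carbon opposite the one that bears the acetyl group. The cyclopropyl group is attached through one of its three ring carbons.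

The reaction energies compared are electronic ones, from the single level B3LYP-D3(BJ)/def2-SVP; one definition serves both members: right-hand side less left-hand side, taken between the separate, relaxed molecules of the two sides; structures are not part of the comparison: reactants and products are the gas-phase ones in both media; reaction energies are ranked with their signs, the more negative being the lower, and not ranked at 1.0 kcal/mol or less apart.

The cyclopropyl member's reaction energy in the gas phase amounts to 13.2 kcal/mol, the 4-acetylphenyl member's to 10.9 kcal/mol, so that the 4-acetylphenyl member lies 2.3 kcal/mol lower.

In a conductor-like polarizable continuum model of acetonitrile the cyclopropyl member shows a reaction energy of 13.7 kcal/mol, the 4-acetylphenyl member one of 11.0 kcal/mol; the difference comes to 2.7 kcal/mol, and the lower value belongs to the 4-acetylphenyl member.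

Subtracting the cyclopropyl member's reaction energy from the 4-acetylphenyl member's gives the energy of a formal exchange: the 4-acetylphenyl member's reaction forwards, the cyclopropyl member's backwards.

Between the gas phase and the conductor-like model of acetonitrile the shifts in reaction energy are +0.5 kcal/mol for the cyclopropyl member, +0.1 kcal/mol for the 4-acetylphenyl member; with its sign, the difference is -2.3 kcal/mol before and -2.7 kcal/mol after the change, 0.4 kcal/mol apart.

For this class the count runs over 240 pairs, which draw on 221 reactions: this change of medium shifts a reaction energy by 0.6 kcal/mol and the difference within a pair by 0.3 kcal/mol, median sizes; in eight pairs out of ten the difference changes by at most 0.7 kcal/mol; a lower member can be named in the gas phase in 132 pairs: in the conductor-like model of acetonitrile the same member is lower in 120, the other in none, and the call is too close in 12; this pair was itself counted.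

For one more pair from the class, the difference in the gas phase serves as the estimate in the conductor-like model of acetonitrile, to within 0.7 kcal/mol eight times out of ten; in 120 of the 132 ranked pairs the lower member stays the same; single reaction energies are shifted at least twice as much, 0.6 kcal/mol against 0.3 kcal/mol in the median; what is measured is the change of medium, not the error of the continuum model.

In this pair the difference changes by 0.4 kcal/mol, within the rule's 0.7 kcal/mol; and the 4-acetylphenyl member keeps the lower reaction energy from the gas phase to the conductor-like model of acetonitrile.

How often such an estimate holds was counted on some computed cases of the class; for further cases it may hold less often.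

A basis as small as def2-SVP describes oxidised sulfur poorly. B3LYP-D3(BJ)/def2-SVP puts the gas-phase reaction energies too high: on the same geometries ωB97M-V/def2-TZVP gives +7.4 kcal/mol for the cyclopropyl member and +6.0 kcal/mol for the 4-acetylphenyl member.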